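From `CCC(=O)[C:8]1=[CH:2][CH2:3][N:5]=[N:6][C@@H:7]1C>>CCC(=O)/[C:8]([CH:2]=[CH2:3])=[CH:7]\C.[N:5]#[N:6]`, the bonds to be broken are C3-N5 and C7-N6, and no new bond joins two atoms that were apart.

As drawn, from left to right, this step is a retro-Diels-Alder loss of dinitrogen from a 3,6-dihydropyridazine to a diene.

What is the reactant? The molecule `CCC(=O)[C:8]1=[CH:2][CH2:3][N:5]=[N:6][C@@H:7]1C` is a six-membered ring holding two adjacent nitrogen atoms. Its two double bonds are C2-C8 and N6-N5, and the nitrogen pair is held to carbon at C3 and at C7.

What comes out of the ring? N5 and N6 make up dinitrogen, `[N:5]#[N:6]`, in which N6-N5 is a triple bond.

What remains of the carbon skeleton? It is the open diene `[CH2:3]=[CH:2]/[C:8](=[CH:7]/C)C(=O)CC`, with the chain C3, C2, C8, C7. C3-C2 rises to a double bond, C8-C7 rises to a double bond, and C2-C8 drops to a single bond.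

What sits at these atoms? C3 is a methylene carbon in the ring and a methylene end in the diene. C2 bears one hydrogen. C8 bears the propanoyl group and no hydrogen. C7 bears the methyl group and is a stereocentre in the reactant as drawn; in the diene the drawing fixes the geometry of C8-C7 in its place. The propanoyl group stands on an inner carbon of the diene, the methyl group on a carbon at the end of the chain.

Throughout this class one molecule becomes two; each reaction energy is the difference between the separate, relaxed molecules of the two sides: what the product side has, less what the reactant side has; geometries, harmonic frequencies and energies are all computed at B3LYP-D3(BJ)/def2-SVP in the gas phase.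

In electronic energy the reaction energy is -25.8 kcal/mol, with zero-point energy -30.7 kcal/mol: this step's correction comes to -4.9 kcal/mol.

Zero-point energy is what vibrations hold even at absolute zero; where one molecule splits, some of its vibrations turn into translation and rotation of the two parts, which takes from the product side's zero-point energy.

Taking every class together, over 8,144 computed steps in which one molecule becomes two, none larger than 24 non-hydrogen atoms, the correction has a median of -3.8 kcal/mol, and four in five lie between -5.0 kcal/mol and -2.4 kcal/mol; for any such step of a class not counted here: take 3.8 kcal/mol off its electronic reaction energy; margin 1.4 kcal/mol.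

Within the class, over 345 counted steps, the correction has its median at -4.0 kcal/mol; -4.3 kcal/mol to -3.7 kcal/mol holds four of five; this step's own correction lies under that range.

To estimate the reaction energy with zero-point energy of a further step of this class, take 4.0 kcal/mol off its electronic reaction energy and allow 0.3 kcal/mol, that range's farthest reach from its median; a margin here is on the correction alone, not on the reaction energy's own accuracy.

For this step the coarser estimate is -29.6 kcal/mol, the computed value -30.7 kcal/mol: 1.1 kcal/mol away, inside the coarser rule's margin of 1.4 kcal/mol.

With the class's median instead, -25.8 kcal/mol less 4.0 kcal/mol makes -29.8 kcal/mol, 0.9 kcal/mol away from the computed -30.7 kcal/mol, outside the class's margin of 0.3 kcal/mol; here the class's rule comes nearer. On the same geometries the more reliable ωB97M-V/def2-TZVP gives this step an electronic reaction energy of -32.3 kcal/mol.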